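`C[Si](C)(C)Oc1cc[c:1]([N+:2]#[C-:6])cc1`

Notes to myself on what "the barrier" means for one saddle point. C1 is a benzene ring carbon, and opposite it on the ring sits an oxygen carrying a trimethylsilyl group. On the left C1 carries N2, which is triple-bonded to the terminal C6, with a formal plus on N2 and a formal minus on C6. On the right the two atoms have swapped places: C1 carries C6, and N2 is the terminal atom. The drawn step: `C[Si](C)(C)Oc1cc[c:1]([N+:2]#[C-:6])cc1>>C[Si](C)(C)Oc1cc[c:1]([C:6]#[N:2])cc1`. C1-C6 forms and C1-N2 breaks, while the triple bond between N2 and C6 is drawn on both sides. Every bond to oxygen and silicon looks identical left and right.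

The step drawn here, read from left to right, is a rearrangement of an isocyanide to a nitrile.

How high is the saddle point above the start? How far does that figure move with the kind of energy I quote, with the method, and with the solvent model?

Some ground rules for the figures: what follows is electronic energy at ωB97M-V/def2-TZVP on geometries from B3LYP-D3(BJ)/def2-SVP in the gas phase wherever nothing else is named, with each barrier counted from the reactant at its lowest located minimum. Start from the bare number: the calculation puts the saddle point at a barrier of 36.8 kcal/mol in electronic energy above the reactant at its lowest located minimum at ωB97M-V/def2-TZVP//B3LYP-D3(BJ)/def2-SVP in the gas phase.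

Now up the ladder, one kind of energy at a time. The next rung is a barrier of 35.2 kcal/mol in electronic energy with zero-point energy above the reactant at its lowest located minimum at ωB97M-V/def2-TZVP//B3LYP-D3(BJ)/def2-SVP in the gas phase. Then comes a barrier of 35.1 kcal/mol in enthalpy above the reactant at its lowest located minimum at ωB97M-V/def2-TZVP//B3LYP-D3(BJ)/def2-SVP in the gas phase. The free energy of activation is the difference in Gibbs free energy between the transition state and the reactant, at a chosen temperature and standard state. The rung after that is a barrier of 35.5 kcal/mol in free energy (harmonic, 1 atm) above the reactant at its lowest located minimum at ωB97M-V/def2-TZVP//B3LYP-D3(BJ)/def2-SVP in the gas phase. Changing the treatment of low modes gives a barrier of 35.4 kcal/mol in free energy (low modes after Grimme, 1 atm) above the reactant at its lowest located minimum at ωB97M-V/def2-TZVP//B3LYP-D3(BJ)/def2-SVP in the gas phase. Changing the standard state on the harmonic treatment gives a barrier of 35.5 kcal/mol in free energy (harmonic, 1 M) above the reactant at its lowest located minimum at ωB97M-V/def2-TZVP//B3LYP-D3(BJ)/def2-SVP in the gas phase. The low-mode version of that is a barrier of 35.4 kcal/mol in free energy (low modes after Grimme, 1 M) above the reactant at its lowest located minimum at ωB97M-V/def2-TZVP//B3LYP-D3(BJ)/def2-SVP in the gas phase.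

Now the method, on unchanged geometries. Keeping the structures of the saddle point and of the minima on both sides as B3LYP-D3(BJ)/def2-SVP gave them, the barrier in electronic energy above the reactant at its lowest located minimum in the gas phase is 41.5 kcal/mol at B3LYP-D3(BJ)/def2-SVP, 38.4 kcal/mol at B3LYP-D3(BJ)/6-31G(d), 40.7 kcal/mol at PBE0-D3(BJ)/def2-SVP, 41.7 kcal/mol at ωB97X-D/def2-SVP and 36.8 kcal/mol at ωB97M-V/def2-TZVP. One at a time, then. Set against B3LYP-D3(BJ)/def2-SVP, B3LYP-D3(BJ)/6-31G(d)//B3LYP-D3(BJ)/def2-SVP lowers the barrier, counted from the reactant at its lowest located minimum, by 3.1 kcal/mol, both in electronic energy in the gas phase. Next, set against B3LYP-D3(BJ)/def2-SVP, PBE0-D3(BJ)/def2-SVP//B3LYP-D3(BJ)/def2-SVP moves the barrier, counted from the reactant at its lowest located minimum, by 0.8 kcal/mol, which counts as about the same, both in electronic energy in the gas phase. Then, set against B3LYP-D3(BJ)/def2-SVP, ωB97X-D/def2-SVP//B3LYP-D3(BJ)/def2-SVP moves the barrier, counted from the reactant at its lowest located minimum, by 0.2 kcal/mol, which counts as about the same, both in electronic energy in the gas phase.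

Continuum solvent comes at the end, with two solvents and two models of each. Going from the gas phase to a conductor-like polarizable continuum model of acetonitrile at B3LYP-D3(BJ)/def2-SVP, in electronic energy, moves the barrier, counted from the reactant at its lowest located minimum, by 0.1 kcal/mol, which counts as about the same. With the second model of that solvent, going from the gas phase to the SMD (solvation model based on density) continuum model of acetonitrile at B3LYP-D3(BJ)/def2-SVP, in electronic energy, moves the barrier, counted from the reactant at its lowest located minimum, by 0.6 kcal/mol, which counts as about the same. Turning to the second solvent, going from the gas phase to a conductor-like polarizable continuum model of toluene at B3LYP-D3(BJ)/def2-SVP, in electronic energy, moves the barrier, counted from the reactant at its lowest located minimum, by 0.1 kcal/mol, which counts as about the same. And with its second model, going from the gas phase to the SMD (solvation model based on density) continuum model of toluene at B3LYP-D3(BJ)/def2-SVP, in electronic energy, moves the barrier, counted from the reactant at its lowest located minimum, by 0.4 kcal/mol, which counts as about the same.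

Where does the step lead? The two ends of the path come out with a reaction energy of -20.1 kcal/mol in electronic energy between the minima at the two ends of the path at B3LYP-D3(BJ)/def2-SVP in the gas phase. Those two minima also carry a reaction energy of -20.7 kcal/mol in electronic energy between the minima at the two ends of the path at ωB97M-V/def2-TZVP//B3LYP-D3(BJ)/def2-SVP in the gas phase.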